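You have to make two bonds in `C[C:4](C)=[C:1](N)N[CH:7]=[O:2]>>C[C:4]1(C)[O:2][CH:7]2N[C:1]21N`, C1-C7 and C4-O2, and C1-C4 and C7-O2 each drop to a single bond. A carbon-carbon bond forms, a carbon-oxygen bond forms, a carbon-carbon double bond becomes a single bond and a carbon-oxygen double bond becomes a single bond: this pattern the step shares with the other members of its class, steps that start from one molecule, all from a public data set, all recomputed alike. Of a structure only the changing bonds, and which of them have an atom in common, decide on membership; 9 non-hydrogen atoms is the largest member's size. What do you have at the start? One open-chain molecule. C4 carries two methyl groups and is double-bonded to C1. C1 carries an amino group and a second nitrogen, and that second nitrogen carries the formyl group, whose carbon is C7 and whose oxygen is O2. The alkene and the formyl group are joined through that nitrogen alone. Which atoms pair up? C1 pairs with C7, and C4 pairs with O2. At the saddle point the reacting atoms C1, C4, O2 and C7 form a ring of four atoms. What is new in the product? You now have two rings: a four-membered ring of C1, C4, O2 and C7 shares the new C1-C7 bond with a three-membered ring closed by the nitrogen. C1 now bears the amino group, the ring nitrogen, C4 and C7, and O2 links C4 to C7. Barriers from the minimum at the reactant end of the path, in electronic energy, in the gas phase, on geometries optimised at B3LYP-D3(BJ)/def2-SVP. This step's barrier reads 91.8 kcal/mol at B3LYP-D3(BJ)/def2-SVP and 87.2 kcal/mol at ωB97M-V/def2-TZVP, a move by -4.6 kcal/mol. In its class, 118 steps computed alike, the same change comes to -2.7 kcal/mol in the median and to between -4.7 kcal/mol and -1.2 kcal/mol in eight of ten: this step lies inside that span. For a next step of this class computed alike, add the class's median to its barrier at B3LYP-D3(BJ)/def2-SVP and allow 2.0 kcal/mol either way for the barrier at ωB97M-V/def2-TZVP: of the steps counted, eight of ten or more bear that out. Left as it stands, this step's 91.8 kcal/mol at B3LYP-D3(BJ)/def2-SVP lies 4.6 kcal/mol from its barrier at ωB97M-V/def2-TZVP; the sum with the median, 89.1 kcal/mol, is 1.9 kcal/mol off, within the allowance. This step is itself among the 118 steps counted.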